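The forecaster's first thought was that this would be a fragmentation joined to a ring closure. I write the step down for myself: `C[CH2:7][CH:5](O)[CH2:2]C[C:3](N)=[CH2:8]>>C/[CH:7]=[CH:5]\O.N[C:3]1([CH3:8])C[CH2:2]1`. The reactant is `C=C(N)CCC(O)CC`. The products are `C/C=C\O` and `CC1(N)CC1`.

I read the bonds off the drawing. H7 sits on C7 in the reactant and on C8 in the product. That means H7-C7 breaks and C8-H7 forms. C2-C5 breaks, and the molecule falls into two. C3-C2 forms. C5-C7 rises to a double bond. C3-C8 drops to a single bond. I count the reacting atoms: H7, C7, C5, C2, C3, C8. Six of them, in a ring at the transition state.

Now the forecast, before any computed number. The forecaster reasoned that C2 and C3 were tied through one methylene carbon, so the new bond would close a three-membered ring. It reasoned that C2 would have to come at C3 under a very acute angle while H7 reaches for C8. The forecaster thought that no strong polar help was at hand. It expected the amino group to help C8 take up H7 and to steady positive character at C3. It expected the hydroxyl group to do the same for C5. To the forecaster, a multi-bond step of this kind should carry a very high barrier.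

On the look of the transition state, the forecaster reasoned that the step would cost energy and would build a small ring, so the transition state should be late. From that it expected C2-C5 to be heavily stretched. The forecaster assumed that C3 and C2 would sit at a one-three distance in the reactant, and it expected that distance to have contracted a good deal at the saddle point.

That is the forecast. I turn to the calculation.

Bond orders (Wiberg, IAO basis) and IAO charges are ours, at B3LYP-D3(BJ)/def2-SVP on the geometries of the RGD1 data set. The saddle point and the energies are that set's own: electronic energies at B3LYP-D3/TZVP in the gas phase, each side as the set optimised it, each molecule on its own. The set assigned the saddle point to this reaction with a trained classifier, and it reports no path followed from it at a DFT level.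

I take the geometry at the saddle point. I begin with the carbon-carbon bond that breaks. The optimised structure has C2-C5 measuring 2.28 Å at the transition state. On this stretch, the forecast of 2.30 Å for C2-C5 was 0.02 Å too long, which counts as a hit.

Next, the bond that closes the small ring. The computed geometry shows C3-C2 measuring 2.19 Å. The forecast of 1.75 Å for C3-C2 was 0.44 Å too short.

Then the hydrogen. I find C8-H7 measuring 1.27 Å and H7-C7 measuring 1.52 Å.

How far has each bond come? I go to the bond orders. For the two forming bonds, the bond order of C3-C2 at the transition state, 0.36, is smaller than that of C8-H7, 0.58. For the two breaking bonds, the bond order of H7-C7 at the transition state, 0.33, is smaller than that of C2-C5, 0.44. The two bonds that only change order stand at a C5-C7 bond order of 1.37 at the transition state and a C3-C8 bond order of 1.27.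

I put the same thing as shares of change. On the hydrogen side, C8-H7 has made 60% of its change in bond order, and H7-C7 has made 65% of its change in bond order. On the carbon side, C2-C5 has made 55% of its change in bond order, and C3-C2 has made 36% of its change in bond order. I check the hydrogen pair against itself: H7-C7 and C8-H7 are about equally far along at the transition state. I check the ring closure against the hydrogen: at the transition state, C3-C2 is less advanced than C8-H7. Over all four, the four forming and breaking bonds have made 54% of their change in bond order on average at the transition state. As for where the saddle point sits, the blind forecast that the transition state would be late does not hold: this is a central transition state.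

Now the energies. Reactant against products, the calculation gives a reaction energy that comes to 34.3 kcal/mol. For the way back there is a reverse barrier of 57.2 kcal/mol above the separate products. The forward climb comes out as a barrier of 91.4 kcal/mol above the reactant. Against that height, the blind forecast of 95.0 kcal/mol for the barrier was 3.6 kcal/mol too high.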